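How high is the barrier when acetaldehyde meets this imine, and what happens to its atoms on the way?

Start with the ring of atoms in which the bonds change, and read it from the reaction as drawn, `C[CH:4]=O.[H]/[N:8]=[CH:7]/ON>>C[C:4](=O)[NH:8][CH2:7]ON`: at the saddle point the reacting atoms C4, H4, C7 and N8 form a ring of four atoms. In this step a carbon-hydrogen bond forms, a carbon-nitrogen bond forms, a carbon-hydrogen bond breaks and a carbon-nitrogen double bond becomes a single bond; the steps of its class, steps that start from two molecules, taken from a public data set and computed anew, all share this pattern of bonds between the same elements. Of a structure only the changing bonds, and which of them have an atom in common, decide on membership; 9 non-hydrogen atoms is the largest member's size.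

Now take the two molecules one at a time. One of them, `C[CH:4]=O`, is acetaldehyde, and its carbonyl carbon C4 bears a methyl group, the carbonyl oxygen and the hydrogen H4. The other, `[H]/[N:8]=[CH:7]/ON`, is an imine: N8 carries one hydrogen and a double bond to C7, while C7 carries one hydrogen of its own and an oxygen atom that is bonded in turn to an amino group. Neither reactant carries a formal charge.

C4-H4 breaks, and H4 ends up bonded to C7 through the new bond H4-C7. The new bond C4-N8 joins the two molecules, and C7-N8 drops to a single bond.

The product, `C[C:4](=O)[NH:8][CH2:7]ON`, has an amide group that is new: C4 bears the methyl group, the carbonyl oxygen and N8, and N8 bears C4, C7 and one hydrogen. C7 now bears two hydrogens, N8 and the oxygen of the aminooxy group.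

One level throughout, B3LYP-D3(BJ)/def2-SVP, geometries and harmonic frequencies included; 298.15 K, ideal gases at 1 atm each; in this class two molecules meet at the saddle point; each barrier is taken from the separated molecules. Three terms lead from the electronic barrier to the free energy of activation: zero-point energy, thermal enthalpy, and minus the temperature times the entropy, each as a change. A correction of +12.5 kcal/mol leads from this step's barrier of 48.2 kcal/mol in electronic energy to 60.7 kcal/mol in free energy. The entropy term alone comes to +13.4 kcal/mol: at the saddle point two molecules move as one unit, and free motion has turned into vibration. 31 of this class's steps give a median correction of +11.3 kcal/mol; their middle four fifths span +10.3 kcal/mol to +13.1 kcal/mol; the step told here lies inside that range. On a further step of the class add 11.3 kcal/mol to the electronic barrier and keep a margin of 1.8 kcal/mol: that held in at least four of five counted steps. The rule's answer for this step is 59.5 kcal/mol, the calculated barrier 60.7 kcal/mol; they part by 1.2 kcal/mol: inside the margin.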